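`c1ccc([N+:4](=[CH2:5])[O-:9])cc1.C/[CH:2]=[CH:3]\[N+](=O)[O-]`

The task is to follow this reaction along its path, to place the transition state, and to state the order in which the two new bonds change.

The reacting atoms form a ring of five atoms, C5, N4, O9, C3 and C2, in the step `c1ccc([N+:4](=[CH2:5])[O-:9])cc1.C/[CH:2]=[CH:3]\[N+](=O)[O-]>>C[C@@H:2]1[CH2:5][N:4](c2ccccc2)[O:9][C@@H:3]1[N+](=O)[O-]`. The step drawn here, read from left to right, is a 1,3-dipolar cycloaddition of a nitrone to an alkene. On the left, C5 is a methylene end doubly bonded to N4. N4 bears the phenyl ring and a formal positive charge, and O9 on N4 bears a formal negative charge. In the other partner, C2 bears the methyl group, C3 bears the nitro group, and these two carbons share a double bond.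

The drawing fixes which atoms meet: C5 joins C2, and O9 joins C3. Two bonds form, C5-C2 and O9-C3. C5-N4 drops to a single bond, and so does C2-C3. N4-O9 is a single bond in both drawings. On the right, the new ring runs from C5 through N4, O9, C3 and C2 back to C5. The formal charges on N4 and O9 are gone. C5 is now a ring methylene between N4 and C2, and O9 stands between N4 and C3. The methyl group stays on C2, the nitro group on C3 and the phenyl ring on N4. The shape of the transition state is endo, with the nitro group as the reference group.

By bond order is meant the Wiberg bond order in the IAO basis. The path runs in one stage. For the energies, what follows is electronic energy at B3LYP-D3(BJ)/def2-SVP in the gas phase, with each barrier counted from the complex of the two partners, wherever nothing else is named.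

Where does the transition state lie? 41% of the stretch of the path in which the bonds change lies before the transition state. At the transition state the two forming bonds stand, on average, at 36% of their change in bond order; under 40% counts as early and over 60% as late, so it is early; the per cent of the stretch measures something else, the place on the way.

How high is the barrier there? The calculation finds a barrier that comes to 9.8 kcal/mol above the complex of the two partners, in electronic energy at B3LYP-D3(BJ)/def2-SVP in the gas phase. Beside it stands a barrier that comes to 14.2 kcal/mol above the complex of the two partners, in electronic energy at ωB97M-V/def2-TZVP//B3LYP-D3(BJ)/def2-SVP in the gas phase.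

Do the two new bonds change together or one after the other? Along the path O9-C3 lags behind C5-C2. C5-C2 reaches half of its change at 43% of the stretch of the path in which the bonds change. The atoms to look at now are those of C5-C2 and O9-C3: at 50% of the stretch of the path in which the bonds change, the electronic energy at B3LYP-D3(BJ)/def2-SVP in the gas phase is 8.5 kcal/mol above the complex of the two partners, with C5-C2 at 1.90 Å (bond order 0.63), O9-C3 at 2.17 Å (0.35). O9-C3 reaches half of its change at 67% of the stretch of the path in which the bonds change.

Turning again to C5-C2 and O9-C3, at 99% of the stretch of the path in which the bonds change, the electronic energy at B3LYP-D3(BJ)/def2-SVP in the gas phase is 20.0 kcal/mol below the complex of the two partners, with C5-C2 at 1.56 Å (bond order 0.96), O9-C3 at 1.50 Å (0.92). At 99% of that stretch the path is not yet at its end: the energy there lies 7.5 kcal/mol above the minimum at the product end of the path. The step as a whole has a -27.5 kcal/mol reaction energy between the minima at the two ends of the path, in electronic energy at B3LYP-D3(BJ)/def2-SVP in the gas phase.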